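What can be read off the drawing alone? The reactant `C[C:8]1=[CH:4][N:6]=[CH:1]N(O)C1` is a six-membered ring. C8 carries a methyl group and is joined to a ring methylene, which leads on to a nitrogen that bears a hydroxyl group. That same nitrogen is bonded to C1. C4 and C1 each carry one hydrogen, and N6 sits between them. As drawn, C8-C4 is a double bond and C1-N6 is a double bond. The product `C[C:8]12CN(O)[CH:1]1[N:6]=[CH:4]2` has a new bond across the ring, C8-C1, which forms. C8-C4 drops to a single bond, C4-N6 rises to a double bond, and C1-N6 drops to a single bond. The product drawing therefore holds two four-membered rings that share the new bond. At the saddle point the reacting atoms make a ring of four atoms.

What would somebody foresee who has only these drawings? The forecaster reasoned that joining the two ends of the four-atom unit is a ring closure of an azadiene to an azacyclobutene. It reasoned that the conjugated unit is given up while two small rings are made at once, so the product should lie high above the reactant. The forecaster judged that the methyl group on C8 and the nitrogen next to C1 would give scant help. A product-like saddle point was expected on that ground, with the transition state placed late. The forecaster thought that no intermediate or hidden second event would appear, and that the bond would form in a single motion. The height was guessed by adding the cost of the second small ring to the usual cost of such a closure.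

Before any energy can be weighed, one has to know what it refers to: the level is B3LYP-D3(BJ)/def2-SVP in the gas phase and the energies are given in electronic energy, unless something else is named; a barrier is counted from the minimum at the reactant end of the path. A word on how far a bond has come needs its definition too: bond orders are Wiberg bond orders in the IAO basis.

Where do C8 and C1 stand at the start of the stretch, and what has been paid there? In the calculation, 1% into the stretch of the path in which the bonds change, the electronic energy at B3LYP-D3(BJ)/def2-SVP in the gas phase stands at 62.2 kcal/mol above the minimum at the reactant end of the path; C8-C1 is 2.30 Å long (bond order 0.13).

How high is the top? The path passes over a barrier of 68.6 kcal/mol in electronic energy above the minimum at the reactant end of the path at B3LYP-D3(BJ)/def2-SVP in the gas phase. Single points on the same geometries yield a barrier of 63.1 kcal/mol in electronic energy above the minimum at the reactant end of the path at ωB97M-V/def2-TZVP//B3LYP-D3(BJ)/def2-SVP in the gas phase. On the height, the blind forecast of 50.0 kcal/mol for the barrier in electronic energy above the minimum at the reactant end of the path at B3LYP-D3(BJ)/def2-SVP in the gas phase came out 18.6 kcal/mol too low.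

Where in the stretch does that top lie? The computed path answers that the transition state comes at 43% of the stretch of the path in which the bonds change. The blind forecast that the transition state would be late does not hold: judged by how far the bond changes have come, the transition state is central.

What remains to be seen is the new bond on the product side of the top. There, 76% into the stretch of the path in which the bonds change, the electronic energy at B3LYP-D3(BJ)/def2-SVP in the gas phase stands at 61.4 kcal/mol above the minimum at the reactant end of the path; C8-C1 is 1.77 Å long (bond order 0.81).

Is there any second event along the way? As to the shape of the path, the blind forecast that the path would run in one stage holds: the path runs in one stage.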